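`[CH:4]1([C:5]([N:3]2[CH2:6]C(=O)c3c(C)nn(-c4ccc(C(=O)N)c(NCCCOC)c4)c3[CH2:7]2)=[O:1])CCC[CH2:2]1`

Carbonyl carbon C5 carries O1 and the cyclopentyl ring at C4, and ring nitrogen N3 carries the two ring methylenes C6 and C7. You asked how much energy it takes to swing that acyl group around on this molecule.

`[CH:4]1([C:5]([N:3]2[CH2:6]C(=O)c3c(C)nn(-c4ccc(C(=O)N)c(NCCCOC)c4)c3[CH2:7]2)=[O:1])CCC[CH2:2]1`

The moving part is C5-N3. No bond forms or breaks: this is a turn around the carbon-nitrogen bond in a tertiary amide. On the ring, C6 leads to a ketone carbon and C7 leads to the fused pyrazole. A neural network potential named OrbMol v2 yielded both energies and geometries.

The forecaster, given only the drawing and the motion, began from the starting form, where the nitrogen lone pair fed the carbonyl and gave C5-N3 partial double character, and reasoned that rotation had to break that donation, leaving the acyl plane roughly perpendicular to the local ring plane at the saddle, with N3 pyramidalised. An ordinary dialkyl amide in the gas phase served as the baseline. Two features seemed to weaken the donation a little: C6 sat next to a ketone and C7 was attached to the electron-poor pyrazole ring, and both pulled density from N3, leaving the ground state less stabilised. The cyclopentyl group, branched at C4, seemed to press against C6, the ring methylene on its side, and that strain in the planar form was taken to trim the barrier further. The tied-back ring kept C6 and C7 compact, so the forecaster allowed little extra crowding at the saddle. The two rotamers were judged almost equal in energy, as the ring carbons differed only electronically. The axis was pictured stretching toward a plain single bond between an acyl carbon and a pyramidal amine nitrogen.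

Now for the calculation. Values are gas-phase electronic energy, counted from the starting form. The answer to your question is a 15.8 kcal/mol barrier. The path began from a single initial conformer. For the barrier the forecast stood at 15.0 kcal/mol, 0.8 kcal/mol too low. End minus start is 0.8 kcal/mol, too little to call one the lower.

Next, follow the two ring methylenes around the bond. C7 and C6 trade places: C7 is on the side of O1 in the starting form, C6 in the final form. The torsion angle O1-C5-N3-C7 reads 64° at the top of the barrier, against about -10° in the starting form and about 180° in the final form. In the starting form the torsion angle O1-C5-N3-C6 is about -170°, at the top of the barrier -64°, in the final form about 5°. At the top of the barrier both groups on N3 lean toward O1, one on each face of the carbonyl plane. In the starting form the total of the bond angles around N3 is 358°, at the top of the barrier about 335°, in the final form 360°.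

Now take the bond lengths, starting with the axis itself. C5-N3 reads 1.45 Å at the top of the barrier, against 1.38 Å in the starting form and 1.38 Å in the final form. The guess for the axis at the saddle point, 1.44 Å, turned out 0.01 Å too short. The potential imitates ωB97M-V with def2-TZVPD. Two neighbouring bonds on C5 complete the list. C5-O1 is 1.20 Å at the top of the barrier, against 1.22 Å in the starting form and 1.22 Å in the final form. C5-C4 passes from 1.52 Å through 1.51 Å at the top of the barrier to 1.52 Å.

Finally, look at the cyclopentyl ring, where C2 is the ring carbon bonded to C4. C5-C4 turns as well on the way. The torsion angle N3-C5-C4-C2 is about -170° in the starting form, -178° at the top of the barrier and about 70° in the final form. Just one of the two ways over the top was calculated.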